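Bonds to make and break in `CC[C:1]#[N+:9][CH2-:4].CCS[CH:8]=[CH2:6]>>CCS[C@H:8]1[C:1](CC)=[N:9][CH2:4][CH2:6]1`: C1-C8 forms, C4-C6 forms, and C8-C6 drops to a single bond. No pair of atoms bonded in the reactants comes apart completely, and no hydrogen moves, so the whole change is a matter of new connections and rewritten bond orders.

Now the two molecules, atom by atom. `CC[C:1]#[N+:9][CH2-:4]` is a short chain: C4 is a methylene carbon with a formal negative charge, N9 carries a formal positive charge, and C1, on the other side of N9, is triple-bonded to N9 and bears an ethyl group. `CCS[CH:8]=[CH2:6]` has a double bond between C8 and C6: C8 bears the sulfur, with its own ethyl group, and one hydrogen, while C6 is a terminal methylene. So the chain offers two ends, C1 and C4, with N9 in the middle, and the double bond offers two ends, C8 and C6. The drawn pairing is C1 with C8 and C4 with C6.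

Walking round the product gives C1, N9, C4, C6, C8 and back to C1: a five-membered ring of four carbons and one nitrogen. In the product as drawn, C1 carries a double bond to N9 where the reactant had a triple bond, and it still bears its ethyl group. C4 and C6 are now neighbouring ring methylenes, C8 is a stereocentre carrying sulfur, and the two formal charges of the chain are gone: the product is drawn neutral.

The step passes one saddle point on its way to this ring. How high does it stand?

Each number in a solvent rests on single points at the gas-phase geometries, in electronic energy at B3LYP-D3(BJ)/def2-SVP, and is set against the gas phase; the barrier is counted from the complex of the two partners; up to 0.5 kcal/mol counts as about the same. For this step the calculation finds a barrier of 8.8 kcal/mol in the gas phase. For acetonitrile, the conductor-like model raises the barrier by 0.4 kcal/mol; SMD raises it by 0.3 kcal/mol: both count as about the same as in the gas phase. For toluene, the conductor-like model raises the barrier by 0.2 kcal/mol; SMD lowers it by 0.2 kcal/mol: both count as about the same as in the gas phase. Between the two solvents in the conductor-like model the barrier differs by 0.2 kcal/mol, which counts as about the same. The sulfur on C8 and the ethyl group on C1 end up on neighbouring ring atoms. Charges are IAO charges. The labelled atoms are C1, N9 and C4 of the one reactant and C8 and C6 of the other, and at them C1-C8 forms, C4-C6 forms and C8-C6 drops to a single bond. Signs aside, the labelled atoms bear about as much charge at the transition state as at the reactant end of the path. Of every 100 steps computed alike whose labelled atoms bear about as much charge, signs aside, at the transition state, acetonitrile in the conductor-like model lowers the barrier in 51, leaves it about the same in 33 and raises it in 16: this step is one of the 33 with about the same barrier; in SMD acetonitrile leaves this step's barrier about the same.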